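`C=C[N:7]=[N+:1]=[N-:6].COC(=O)O[CH:8]=[C:3](C)C`

The ring in which the bonds change holds five atoms: N7, N1 and N6 of the azide, and C8 and C3 of the alkene. The step as drawn reads `C=C[N:7]=[N+:1]=[N-:6].COC(=O)O[CH:8]=[C:3](C)C>>C=C[N:7]1[N:1]=[N:6][C@H:8](OC(=O)OC)[C:3]1(C)C`. As drawn, from left to right, this step is a 1,3-dipolar cycloaddition of an azide to an alkene.

In `C=C[N:7]=[N+:1]=[N-:6]` the three nitrogens form a chain: N7 carries the vinyl group, N1 in the middle carries the formal positive charge, and N6 at the terminus carries the formal negative charge. In `COC(=O)O[CH:8]=[C:3](C)C` the double bond C3-C8 joins two unlike ends: C8 bears one hydrogen and the oxygen of the methyl carbonate group, and C3 bears two methyl groups. In the drawn product `C=C[N:7]1[N:1]=[N:6][C@H:8](OC(=O)OC)[C:3]1(C)C` these five atoms are closed into a ring, with N1 standing between N7 and N6. There C3 is bonded to N7, to C8 and to its two methyl groups, and C8 is bonded to N6, to C3, to the carbonate oxygen and to its hydrogen. The vinyl group on N7 appears unchanged on the product side, and so does the methyl carbonate group.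

Two bonds form, N7-C3 and N6-C8. C3-C8 drops to a single bond, and N7-N1 drops to a single bond. The drawn structures give neither an energy nor a place on the path; those come from the calculation.

Unless something else is named, an energy here is an electronic energy at B3LYP-D3(BJ)/def2-SVP in the gas phase and a barrier is counted from the complex of the two partners. The charges are IAO charges and the bond orders are of Wiberg's kind, in the IAO basis.

The pairs to look at are N7 with C3 and N6 with C8, the atoms of the two new bonds. Once 1% of the stretch of the path in which the bonds change lies behind, the electronic energy at B3LYP-D3(BJ)/def2-SVP in the gas phase has come to 12.9 kcal/mol above the complex of the two partners; N7-C3 measures 2.52 Å (bond order 0.05), N6-C8 measures 2.56 Å (0.05).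

Where does the transition state lie? The transition state comes at 40% of the stretch of the path in which the bonds change.

How high does it stand? The calculation gives a 21.8 kcal/mol barrier above the complex of the two partners, in electronic energy at B3LYP-D3(BJ)/def2-SVP in the gas phase. Next to it stands a 27.1 kcal/mol barrier above the complex of the two partners, in electronic energy at ωB97M-V/def2-TZVP//B3LYP-D3(BJ)/def2-SVP in the gas phase.

Judged by the two forming bonds, is that transition state early or late? Early or late is judged here by the bond orders: on average the two forming bonds have come 34% of their way at the transition state (early under 40%, late over 60%), which makes it early; the place on the way, in per cent of the stretch, is a second measure. Along the path the bonds change in one stage.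

A second reading of the same four atoms, N7, C3, N6 and C8, comes from a point beyond the transition state. Once 50% of the stretch of the path in which the bonds change lies behind, the electronic energy at B3LYP-D3(BJ)/def2-SVP in the gas phase has come to 20.7 kcal/mol above the complex of the two partners; N7-C3 measures 2.12 Å (bond order 0.39), N6-C8 measures 1.99 Å (0.51). At 50% of that stretch the path is not yet at its end: the energy there lies 41.3 kcal/mol above the minimum at the product end of the path. For the step as drawn the calculation finds a reaction energy of -20.6 kcal/mol between the minima at the two ends of the path, in electronic energy at B3LYP-D3(BJ)/def2-SVP in the gas phase.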